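`[CuH:1]<-1(<-[C:4]2N(C=CN2c2c(cccc2C)C)c2c(C)cccc2C)<-[CH2:3]=[CH:5]1CNc1ncc(c(Nc2n[nH]c(c2)C)n1)Br`

A hydrogen, H1, sits on Cu1. Next to it, Cu1 holds the alkene C3-C5 side-on, and the carbene carbon C4 lends electrons to the same metal. I write the whole step out. `[CuH:1]<-1(<-[C:4]2N(C=CN2c2c(cccc2C)C)c2c(C)cccc2C)<-[CH2:3]=[CH:5]1CNc1ncc(c(Nc2n[nH]c(c2)C)n1)Br>>[Cu:1]([C@H:5](CNc1nc(c(Br)cn1)Nc1n[nH]c(c1)C)[CH3:3])<-[C:4]1N(c2c(C)cccc2C)C=CN1c1c(C)cccc1C`. As drawn, the step is an insertion of an alkene into a copper-hydrogen bond that leaves copper on the inner carbon. I start with the ligand. At the start Cu1 bears a dixylyl imidazolylidene carbene. Now the alkene. C3 is its terminal methylene. C5 carries a methylene linked through an amino nitrogen to a bromopyrimidine, and that ring bears a methylpyrazolyl amino group. Cu1, H1, C3 and C5 make up the working group around the metal. C4 stays on Cu1 through the whole drawing.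

Which atoms move? By the drawing, C3-H1 forms while Cu1-H1 and Cu1-C3 break. After the step, C5 is bonded to Cu1 and C3 is a methyl group. The final drawing marks C5 as a stereocentre. Does the drawing tell me about the opposite addition? The direction of addition was set by the drawing and not found by the calculation, and the direction with Cu1 on C3 is not told here. Did anyone test a different site on this molecule? No other reactive group of the molecule was tried. Which spin state do I take? All three points were computed with paired spins, as a singlet.

I turn to the shape now. The neural network potential OrbMol v2 supplied both geometries and energies; OrbMol v2 imitates ωB97M-V/def2-TZVPD, and a small network trained at that level on similar steps corrected energies and geometries alike. I follow H1 first, from the metal to the carbon. Cu1-H1 moves from 1.57 Å in the starting form to 1.62 Å at the top of the barrier. C3-H1 passes from 1.57 Å at the top of the barrier to 1.09 Å in the final form. Does copper let go of C3 before the top? In the starting form Cu1-C3 is 2.02 Å, at the top of the barrier 2.02 Å, in the final form 2.99 Å. How far does the alkene link stretch along the way? At the top of the barrier C5-C3 reads 1.45 Å; it is 1.38 Å in the starting form and 1.53 Å in the final form. What holds the metal to its new alkyl group? In the final form Cu1-C5 measures 1.95 Å. Does the carbene stay firmly on the metal? At the top of the barrier Cu1-C4 is 1.90 Å, in the final form 1.93 Å.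

Now I read the energies. The measure is gas-phase electronic energy, from the starting form. The step has to cross a barrier of 15.9 kcal/mol. The barrier is that of one starting conformer. The second minimum sits 20.0 kcal/mol below the first. One item remains on my page. Zero-point energy is missing from the electronic energies, while a hydrogen moves in this step.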